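`C[C:4]1(C)[CH:6]=[CH:8][C:3](c2ccncc2)=[CH:7][S:5]1>>C[C:4](C)=[CH:6]/[CH:8]=[C:3](/c1ccncc1)[CH:7]=[S:5]`

`CC[C:3]1=[CH:7][S:5][C:4](C)(C)[CH:6]=[CH:8]1>>CC/[C:3]([CH:7]=[S:5])=[CH:8]/[CH:6]=[C:4](C)C`

One class holds both reactions shown: taken from left to right as drawn, either one is a six-electron ring opening of a 2H-thiopyran, in which the bond from sulfur to the saturated ring carbon breaks, to an open-chain thiocarbonyl compound with a cis middle double bond.

The single change between the two structures: C3 carries a 4-pyridyl group in the 4-pyridyl member and an ethyl group in the ethyl member. The rest of this note goes for both members.

Left-hand side: a six-membered ring of one sulfur and five carbons, with two double bonds. Going round the ring: S5, C4, C6, C8, C3, C7, back to S5. C4 is the saturated carbon and bears two methyl groups. Right-hand side: an open chain running from S5 through C7, C3, C8 and C6 to C4.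

Bonds, left to right. S5-C4 breaks, and that is the one bond gone outright. S5-C7 rises to a double bond, which gives the thiocarbonyl end of the chain. C4-C6 rises to a double bond, and so does C8-C3. C6-C8 drops to a single bond, and C3-C7 drops to a single bond.

Where the changed group sits: on C3 on both sides, directly on an atom whose bonds change. C3 is two bonds from S5 and three from C4, the two ends of the broken bond. The 4-pyridyl group is joined through the ring carbon across from its nitrogen, the ethyl group through its methylene carbon.

The structures of reactants and products were optimised once, in the gas phase, and both media use them; which member has the lower, that is the more negative, reaction energy is said only for differences above 1.0 kcal/mol; right-hand side less left-hand side, taken between the reactant and the product, each at its lowest located minimum: that is either member's reaction energy; only the medium changes; the reaction energies stay electronic and at B3LYP-D3(BJ)/def2-SVP.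

The 4-pyridyl member has a reaction energy of 13.8 kcal/mol in the gas phase, the ethyl member one of 10.5 kcal/mol; the difference comes to 3.3 kcal/mol, and the lower value belongs to the ethyl member.

For the reaction energy in a conductor-like polarizable continuum model of acetonitrile the calculation returns 11.3 kcal/mol for the 4-pyridyl member and 8.4 kcal/mol for the ethyl member; the difference comes to 2.9 kcal/mol, and the lower value belongs to the ethyl member.

The difference, the ethyl member's reaction energy less the 4-pyridyl member's, is itself a reaction energy: that of a formal exchange, the ethyl member's reaction run forwards and the 4-pyridyl member's run backwards.

The shifts from the gas phase to the conductor-like model of acetonitrile are -2.5 kcal/mol (the 4-pyridyl member) and -2.1 kcal/mol (the ethyl member): the difference goes from -3.3 kcal/mol to -2.9 kcal/mol, a change of 0.4 kcal/mol.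

For 222 counted pairs from 205 reactions of the class, one reaction energy shifts by 1.5 kcal/mol and a pair's difference by 0.6 kcal/mol (median sizes); in eight pairs out of ten the difference changes by 1.3 kcal/mol at most; ranking is possible in the gas phase for 181 pairs: in the conductor-like model of acetonitrile the ranking comes out the same in 173, opposite in none, too close to call in 8; this pair was itself counted for the class.

On a further pair from this class, estimate the difference in the conductor-like model of acetonitrile by the one in the gas phase; eight times out of ten the two lie within 1.3 kcal/mol; of the 181 ranked pairs the ranking survives in 173; one reaction energy alone shifts by 1.5 kcal/mol in the median, at least double the 0.6 kcal/mol of a difference; whether the continuum model is right in itself, these counts do not say.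

This pair: a change of 0.4 kcal/mol in the difference, within the 1.3 kcal/mol that covers eight pairs in ten; in the gas phase as in the conductor-like model of acetonitrile, the lower reaction energy belongs to the ethyl member.

How often such an estimate holds was counted on some computed cases of the class; for further cases it may hold less often.

On the same geometries the more reliable ωB97M-V/def2-TZVP gives gas-phase reaction energies of +19.9 kcal/mol for the 4-pyridyl member and +17.5 kcal/mol for the ethyl member.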